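In `[CH:5]#[N+:3][CH2-:9].C1CC1[CH:4]=[CH2:8]>>C1CC1[C@@H:4]1[CH:5]=[N:3][CH2:9][CH2:8]1` a cyclopropyl group sits on C4 of the alkene, and C8, the other alkene carbon, is an unsubstituted methylene end. The partner `[CH:5]#[N+:3][CH2-:9]` is a chain of three heavy atoms: C5 carries one hydrogen and a triple bond to N3, N3 carries the formal positive charge, and C9 is a methylene carbon with the formal negative charge. The step drawn here, read from left to right, is a 1,3-dipolar cycloaddition of a nitrile ylide to an alkene. Two bonds form, C5-C4 and C9-C8, and the C4-C8 double bond drops to a single bond. The triple bond between C5 and the nitrogen becomes a double bond. The product is a five-membered ring of C4, C5, N3, C9 and C8 with no formal charges, and C4 is now a stereocentre bearing the cyclopropyl group and one hydrogen.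

Both barriers count from the separated molecules, at B3LYP-D3(BJ)/def2-SVP, with geometries and harmonic frequencies of that level, as ideal gases at 298.15 K and 1 atm each; in this class two molecules meet at the saddle point. To reach a free energy of activation the electronic barrier is corrected for zero-point energy, for thermal enthalpy and, through minus the temperature times its change, for entropy. +12.9 kcal/mol: that is the correction of this step, whose barrier is 6.1 kcal/mol in electronic energy and 19.0 kcal/mol in free energy. By itself the entropy term is +12.2 kcal/mol: two molecules that moved freely are one unit at the saddle point, and that motion is now vibration. Four in five of 250 counted steps of the class show a correction from +12.6 kcal/mol to +13.9 kcal/mol, median +13.2 kcal/mol; this step's correction lies inside that range. A margin of 0.7 kcal/mol around the electronic barrier plus 13.2 kcal/mol took in at least four in five of these steps: keep it for a further step. Applied here the rule yields 19.3 kcal/mol, the calculation 19.0 kcal/mol; that leaves 0.3 kcal/mol, which is inside the margin.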